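Look at this step with me: `N#C[C:5]1=[C:4](c2ccc(Cl)cc2)[O:10][C:6](=[O:7])[C:3]1=[O:9]>>N#C[C:5]([C:4](c1ccc(Cl)cc1)=[O:10])=[C:3]=[O:9].[C-:6]#[O+:7]`. On seeing the structures, the forecaster thought that the bond between the two adjacent carbonyl carbons should be weak and polarized. As drawn, from left to right, this step is a loss of carbon monoxide from a furan-2,3-dione to an alpha-oxoketene.

What can you read off the drawing? The reactant is a five-membered ring. C6 carries O7 as a carbonyl oxygen and sits between the ring oxygen O10 and the carbonyl carbon C3. C3 carries O9, C5 carries the cyano group, and C4 carries the chlorophenyl ring. Which bonds go? O10-C6 and C6-C3 break, so C6 leaves with O7 as carbon monoxide. What remains of the ring opens up: O10-C4 rises to a double bond, C3-C5 rises to a double bond, and C5-C4 drops to a single bond, while C6-O7 rises to a triple bond in the departing carbon monoxide.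

How high should the barrier be? The forecaster argued that the departing carbon monoxide would be exceptionally stable and that the new ketene and ketone would be conjugated through C5. It also reasoned that the cyano group and the aryl ring should stabilize the emerging product, so it expected the barrier to be accessible.

And the two breaking bonds at the saddle point? The forecaster reasoned that the carbon-carbon bond between the carbonyls would be the easier one to break. It thought that the oxygen would still hold the leaving carbon until the ketene began to form, which would leave O10-C6 the shorter of the two. It judged that both bonds would stand about midway to breaking. The forecaster concluded that the transition state would be central.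

Now you can turn to the calculation. Unless something else is named, barriers are counted from the reactant at its lowest located minimum and given in free energy (harmonic, 1 atm), in the gas phase, at ωB97M-V/def2-TZVP//B3LYP-D3(BJ)/def2-SVP. How high is the climb? The calculation gives a barrier of 24.8 kcal/mol at ωB97M-V/def2-TZVP//B3LYP-D3(BJ)/def2-SVP in the gas phase, in free energy (harmonic, 1 atm), above the reactant at its lowest located minimum. The blind forecast of 30.0 kcal/mol for the barrier in free energy (harmonic, 1 atm) above the reactant at its lowest located minimum at ωB97M-V/def2-TZVP//B3LYP-D3(BJ)/def2-SVP in the gas phase turned out 5.2 kcal/mol too high. The step as a whole comes with a reaction energy of 1.2 kcal/mol at ωB97M-V/def2-TZVP//B3LYP-D3(BJ)/def2-SVP in the gas phase, in free energy (harmonic, 1 atm), between the separate, relaxed molecules of the two sides.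

Next, the geometry. Follow O10-C6 along the path: you start from an O10-C6 distance of 1.40 Å at the reactant end of the path and arrive at an O10-C6 distance of 2.19 Å at the transition state. The forecast of 1.88 Å for O10-C6 turned out 0.31 Å too short. Now do the same for the other bond: the optimised structures have a C6-C3 distance of 1.55 Å at the reactant end of the path and a C6-C3 distance of 2.19 Å at the transition state. The forecast of 2.05 Å for C6-C3 turned out 0.14 Å too short, which counts as a hit.

What does the motion at the saddle point look like? The path runs in one stage, and the transition state has a single imaginary frequency of 171i cm-1. Which bond stretches in that mode? O10-C6 makes up 31% of the stretching of the two breaking bonds in the imaginary mode, and C6-C3 makes up 69% of the stretching of the two breaking bonds in the imaginary mode.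

Where does the charge sit? Charges are IAO charges and bond orders are Wiberg bond orders in the IAO basis, at B3LYP-D3(BJ)/def2-SVP. On the departing carbon you begin with a charge of 0.47 e on C6 at the reactant end of the path and end up with a charge of 0.25 e on C6 at the transition state.

How far have the bonds come? The transition state carries a bond order of 0.17 for O10-C6 and a bond order of 0.28 for C6-C3. In the remaining ring atoms you find a bond order of 1.66 for O10-C4, a bond order of 1.39 for C3-C5 and a bond order of 1.08 for C5-C4. Put against the whole path, O10-C6 has made 83% of its change in bond order, and C6-C3 has made 69% of its change in bond order. Along the path C6-C3 lags behind O10-C6. The forecaster's guess that C6-C3 would break more readily than O10-C6 does not hold. On average the two breaking bonds stand at 76% of their change in bond order at the transition state. The blind forecast that the transition state would be central does not hold: this is a late transition state.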